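Look at this reaction with me: `O=C1CCC(CC1)(c1ccc(c(c1)OC1CCCC1)OC)[C:4]#[CH:9].c1cc(ccc1C[N:6]=[N+:3]=[N-:8])F>>O=C1CCC(CC1)(c1cc(OC2CCCC2)c(cc1)OC)[c:4]1[n:8][n:3][n:6]([cH:9]1)Cc1ccc(F)cc1`. The forecaster thought at once that the azide unit would add across the carbon-carbon triple bond in one concerted step. The forecaster had the drawings, the bonds that change, the method and what was asked, but no number. In kind, the step is a cycloaddition of an azide to a terminal alkyne that gives the 1,4-triazole.

Now read the labels. C9 is the terminal alkyne carbon, and C4 carries the quaternary ring carbon. N6 carries the fluorobenzyl group, and N8 is the terminal azide nitrogen. Two bonds form, C9-N6 and C4-N8.

How high should the barrier be? The forecaster reasoned that the azide would have to bend strongly from linearity and that the alkyne would have to bend at both carbons. The forecaster judged this distortion to be the main source of the barrier. The forecaster reasoned that the large energy release would help only modestly. What about electronic help? The forecaster reasoned that an unactivated alkyne would offer no acceleration. The forecaster assumed that the quaternary carbon would act only inductively and that the aryl ring on it would stay out of conjugation with the triple bond. The forecaster pictured the two partners in close contact on the reactant side, with some of that contact lost at the compact transition state. The forecaster expected this loss to add somewhat to the barrier.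

And the geometry? The forecaster assumed that the substituted azide nitrogen N6 would form the more advanced bond. The forecaster reasoned that the open terminal carbon C9 would allow close approach to N6. The forecaster expected C4 to be shielded by the quaternary centre, and C4-N8 should be clearly the longer of the two forming bonds.

Now to the calculation. Energies and coordinates were taken from the neural network potential OrbMol v2. The potential approximates ωB97M-V with def2-TZVPD. Geometries and energies both include a correction from a small network trained on similar steps at the potential's target DFT level. Values are gas-phase electronic energy, counted from the partners' complex.

Take the whole step first: the calculation arrives at an energy of reaction of -71.7 kcal/mol from start to end of the path. And how high is the climb? You get a barrier of 23.2 kcal/mol. The blind guess of 23.0 kcal/mol for the barrier was 0.2 kcal/mol too low. A single conformer and arrangement of the partners was followed, and a lower one may exist.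

Bond orders (Wiberg) and charges are those of GFN2-xTB. What do you see at the transition state in those terms? The new bonds come with a C9-N6 bond order of 0.24 in the transition structure and a C4-N8 bond order of 0.28. The alkyne carbons show a C9-C4 bond order of 2.58. The azide chain shows an N6-N3 bond order of 1.48 and an N3-N8 bond order of 2.04.

What about the distances? In the product you read a C9-N6 distance of 1.35 Å at the product end and a C4-N8 distance of 1.36 Å at the product end. Back at the saddle point, you find C9-N6 measuring 2.18 Å at the saddle. The guess of 2.08 Å for C9-N6 turned out 0.10 Å too short. The other new bond shows a C4-N8 separation of 2.10 Å at the saddle point. The forecast of 2.30 Å for C4-N8 ended up 0.20 Å too long. C4-N8 is the shorter forming bond at this saddle, so the guess that it would be clearly the longer, with C9-N6 more advanced, did not hold.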